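How do these two molecules join up, and what does the step cost?

Let's start from the drawing: `Br/[CH:4]=[CH:8]/[CH:3]=[CH2:1].C[C:9](C)=[CH:7]C(=O)C(F)(F)F>>C[C:9]1(C)[C@@H:4](Br)[CH:8]=[CH:3][CH2:1][C@@H:7]1C(=O)C(F)(F)F`. Partner A is `[CH2:1]=[CH:3]/[CH:8]=[CH:4]/Br`, which bears C1, C3, C4 and C8, and partner B is `C[C:9](C)=[CH:7]C(=O)C(F)(F)F`, which bears C7 and C9. On partner A the bromine sits on C4, and C1 is a methylene end. On partner B two methyl groups sit on C9, and the trifluoroacetyl group sits on C7.

Now compare the two sides of the arrow. The new bonds are C1-C7 and C4-C9. The product as drawn holds a ring of six carbons. Inside that ring, C3-C8 rises to a double bond, C1-C3 drops to a single bond, C8-C4 drops to a single bond, and C7-C9 drops to a single bond. As drawn, from left to right, this step is a Diels-Alder reaction.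

That leaves several open questions. How long are the new bonds at the saddle point, and how far has each one come? Which way do electrons go? What does it cost to bend the partners into shape?

Take the geometry to begin with. The optimised saddle point has lengths of 2.28 Å for C1-C7 and 2.22 Å for C4-C9 at the transition state, and it has a single imaginary frequency of 477i cm-1. In the product, these bonds reach C1-C7 measuring 1.55 Å at the product end of the path and C4-C9 measuring 1.56 Å.

To put progress on a scale, note that bond orders are Wiberg bond orders in the IAO basis and charges are IAO charges, at B3LYP-D3(BJ)/def2-SVP. C1-C7 has covered 34% of the way to its product bond order at the transition state, and C4-C9 has covered 39% of the way to its product bond order. The two forming bonds have made 36% of their change in bond order on average. This is an early transition state, and the path has a single stage.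

Which orbital pairing has the narrower gap, then? Here, the gap from the HOMO of partner A to the LUMO of partner B at B3LYP-D3(BJ)/def2-SVP, 4.2 eV, is smaller than the gap from the HOMO of partner B to the LUMO of partner A at B3LYP-D3(BJ)/def2-SVP, 6.2 eV.

Energies come next, and unless the sentence names something else, read every energy as free energy (harmonic, 1 atm) at B3LYP-D3(BJ)/def2-TZVP on geometries from B3LYP-D3(BJ)/def2-SVP in the gas phase and every barrier as measured from the separated molecules. For the bending, the electronic distortion energy of partner B at B3LYP-D3(BJ)/def2-SVP in the gas phase, 15.1 kcal/mol, is smaller than that of partner A, 21.0 kcal/mol. Opposite those costs stands an electronic interaction energy of -21.9 kcal/mol between the two distorted partners at the transition state at B3LYP-D3(BJ)/def2-SVP in the gas phase.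

How high is the climb? The calculation arrives at a barrier of 35.6 kcal/mol at B3LYP-D3(BJ)/def2-TZVP//B3LYP-D3(BJ)/def2-SVP in the gas phase, in free energy (harmonic, 1 atm), above the separated molecules.

And where does the step end? It ends with a reaction energy of -11.4 kcal/mol at B3LYP-D3(BJ)/def2-TZVP//B3LYP-D3(BJ)/def2-SVP in the gas phase, in free energy (harmonic, 1 atm), between the separate, relaxed molecules of the two sides. For steps of this kind the more reliable ωB97M-V/def2-TZVP puts the reaction energy about 10 kcal/mol lower than B3LYP-D3(BJ)/def2-TZVP does, which would make it about -21 kcal/mol in free energy for this step.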